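`COC(=O)[C:5]1=[C:7](C(F)F)[CH2:2][N:3]=[N:8][CH2:1]1`

On the ring as drawn, the ester group sits on C5 and the difluoromethyl group sits on C7, and these two carbons share the ring's carbon-carbon double bond. Each has a methylene next to it: C1 beside C5, C2 beside C7. Those two methylene carbons carry the two ring nitrogens, N8 on C1 and N3 on C2, and the nitrogens are joined by a double bond. So neither substituent stands on an atom bonded to nitrogen, but each stands one atom away from it.

The step as drawn is `COC(=O)[C:5]1=[C:7](C(F)F)[CH2:2][N:3]=[N:8][CH2:1]1>>COC(=O)[C:5]([C:7](C(F)F)=[CH2:2])=[CH2:1].[N:3]#[N:8]`. As drawn, from left to right, this step is a retro-Diels-Alder loss of dinitrogen from a 3,6-dihydropyridazine to a diene.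

The drawing tells which bonds change. C2-N3 and C1-N8 break, and the six-membered ring opens. C2-C7 rises to a double bond, and so does C5-C1. C7-C5 drops to a single bond, and N8-N3 rises to a triple bond.

The saddle point and the minima on both sides were optimised at B3LYP-D3(BJ)/def2-SVP. Two further levels then enter as single points on those geometries. For a chemist planning around this ring, the questions are plain. How high is the barrier, what is the energy of the whole step, and how far apart do the levels put each number?

What follows is electronic energy at B3LYP-D3(BJ)/def2-SVP in the gas phase wherever nothing else is named, with each barrier counted from the reactant at its lowest located minimum. For this step the calculation finds a barrier in electronic energy above the reactant at its lowest located minimum at B3LYP-D3(BJ)/def2-SVP in the gas phase that comes to 10.6 kcal/mol. The first single point brings a barrier in electronic energy above the reactant at its lowest located minimum at B3LYP-D3(BJ)/def2-TZVP//B3LYP-D3(BJ)/def2-SVP in the gas phase that comes to 8.9 kcal/mol. The second single point shows a barrier in electronic energy above the reactant at its lowest located minimum at ωB97X-D/6-311+G(d,p)//B3LYP-D3(BJ)/def2-SVP in the gas phase that comes to 14.5 kcal/mol.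

Now the products, the open diene and dinitrogen. The level of the geometries comes out with a -27.5 kcal/mol reaction energy in electronic energy between the separate, relaxed molecules of the two sides at B3LYP-D3(BJ)/def2-SVP in the gas phase. The first single point brings a -33.7 kcal/mol reaction energy in electronic energy between the separate, relaxed molecules of the two sides at B3LYP-D3(BJ)/def2-TZVP//B3LYP-D3(BJ)/def2-SVP in the gas phase. The second single point shows a -30.9 kcal/mol reaction energy in electronic energy between the separate, relaxed molecules of the two sides at ωB97X-D/6-311+G(d,p)//B3LYP-D3(BJ)/def2-SVP in the gas phase.

Back to the barrier: how far does each single point stand from the level of the geometries? Going from B3LYP-D3(BJ)/def2-SVP to B3LYP-D3(BJ)/def2-TZVP//B3LYP-D3(BJ)/def2-SVP, in electronic energy in the gas phase, lowers the barrier, counted from the reactant at its lowest located minimum, by 1.7 kcal/mol. Next, going from B3LYP-D3(BJ)/def2-SVP to ωB97X-D/6-311+G(d,p)//B3LYP-D3(BJ)/def2-SVP, in electronic energy in the gas phase, raises the barrier, counted from the reactant at its lowest located minimum, by 3.9 kcal/mol.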